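In `[H]/[N:4]=[C:2]([O:8]C)/[C:7](C)=[CH:6]/N` the carbon C2 carries three things: the imine nitrogen N4 with its hydrogen, the methoxy oxygen O8, and the carbon C7. C7 bears a methyl group and is drawn with a double bond to C6. C6 holds one hydrogen and an amino group. The product is `C[O:8][CH:6](N)[C:7](C)=[C:2]=[NH:4]`.

Which bonds must change? The methoxy oxygen moves along the chain of three carbons. C2-O8 breaks. C6-O8 forms. C7-C6 drops to a single bond, and C2-C7 rises to a double bond, so that C2 ends with two drawn double bonds. The reacting atoms C2, C7, C6 and O8 make a ring of four atoms at the transition state.

What would one expect from the structures alone? The forecaster reasoned that the shift should be heterolytic in character, with positive charge building on the carbon chain as the oxygen departs. It reasoned that the amino group on C6 and the imine nitrogen on C2 would both steady that charge. The forecaster therefore expected the old bond to oxygen to give way ahead of the new one. It expected no minimum to intervene, so that the path should run in a single stage. The forecaster judged the product to be the less stable side, and it expected a late transition state. It also expected a high barrier, since a strong bond to oxygen would break with only partial compensation.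

Two conventions are needed to follow the path. On energies, unless something else is named, an energy here is an electronic energy at B3LYP-D3(BJ)/def2-SVP in the gas phase, and a barrier is counted from the minimum at the reactant end of the path. On the bonding, the bond orders are of Wiberg's kind, in the IAO basis and the charges are IAO charges.

Where does the oxygen stand between its two carbons near the middle of the stretch? By the calculation, at 49% of the stretch of the path in which the bonds change the electronic energy at B3LYP-D3(BJ)/def2-SVP in the gas phase is 56.1 kcal/mol above the minimum at the reactant end of the path, with C6-O8 at 1.96 Å (bond order 0.32), C2-O8 at 1.69 Å (0.60).

Where does the top of the path lie? By the calculation, the transition state lies at 56% of the stretch of the path in which the bonds change. On its position, the blind forecast that the transition state would be late does not hold: judged by how far the bond changes have come, the transition state is central.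

How high is that top? The calculation gives a barrier of 57.4 kcal/mol in electronic energy above the minimum at the reactant end of the path at B3LYP-D3(BJ)/def2-SVP in the gas phase. On the same geometries a second level gives a barrier of 59.8 kcal/mol in electronic energy above the minimum at the reactant end of the path at ωB97M-V/def2-TZVP//B3LYP-D3(BJ)/def2-SVP in the gas phase. On the height, the blind forecast of 42.0 kcal/mol for the barrier in electronic energy above the minimum at the reactant end of the path at B3LYP-D3(BJ)/def2-SVP in the gas phase came out 15.4 kcal/mol too low.

Beyond the top, the thing to look at is again the pair of distances from O8 to its two carbons. There, at 75% of the stretch of the path in which the bonds change the electronic energy at B3LYP-D3(BJ)/def2-SVP in the gas phase is 49.9 kcal/mol above the minimum at the reactant end of the path, with C6-O8 at 1.69 Å (bond order 0.66), C2-O8 at 2.00 Å (0.21).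

Does any resting place interrupt the path? On its shape, the blind forecast that the path would run in one stage holds: the path runs in one stage.

Do the two bonds to oxygen change one after the other? By the calculation, C2-O8 reaches half of its change at 54% of the stretch of the path in which the bonds change, and C6-O8 reaches half of its change at 60% of that stretch. On the sequence, the blind forecast that C2-O8 would change before C6-O8 along the path has the numbers leaning for it: they put C2-O8 ahead, though not by enough on every measure for a firm call.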